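Start with what the forecaster had to work from, and what was kept back. It had the two drawn structures, the list of bonds that change, the level and the medium. It had no length, no energy and no bond order from the calculation. You are in the same position for the next few minutes, so look at the structures with me.

The reactant is `COC/[CH:7]=[CH:1]/[CH2:8][CH2:6]/[CH:5]=[CH:2]/C` and the product is `COC[C@H:7]([C@@H:2](C)[CH:5]=[CH2:6])[CH:1]=[CH2:8]`. What must happen between them? C2-C7 forms. C6-C8 breaks. C5-C6 rises to a double bond, and so does C8-C1. C2-C5 drops to a single bond, and so does C1-C7. Follow the labels round and you pass C7, C1, C8, C6, C5 and C2: the reacting atoms form a ring of six atoms, in a chair shape. Which groups sit where? C2 carries a methyl group and C7 carries a methoxymethyl group, while C6 and C8 are plain methylene carbons in the reactant.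

Now the reasoning from the structures alone. The forecaster reasoned that no charge separation would be involved. It reasoned that the ether oxygen could not conjugate with the reacting carbons, so that the methoxymethyl group should act like one more alkyl group. The forecaster argued that two substituted carbons would meet at the new bond, so the forming contact should be stretched beyond that of an unsubstituted parent. The breaking bond was expected to sit near its usual partly cleaved value. For the barrier, the forecaster thought that the alkyl groups would neither help by conjugation nor hurt it greatly. It reasoned that folding the flexible chain into the chair should add something in free energy. Bond making and bond breaking were expected to be comparably advanced and the reaction close to thermoneutral, so the transition state should lie centrally on the path.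

That is all one can do without a computer. What does the optimised structure look like? The path runs in one stage, and the saddle point has a single imaginary frequency of 478i cm-1. Take the new bond between the two substituted carbons: the saddle point has C2-C7 at 2.12 Å at the transition state. The forecast of 2.15 Å for C2-C7 is 0.03 Å longer than the calculated value and counts as a hit. For scale, the finished bond has C2-C7 at 1.55 Å at the product end of the path.

Then the bond between the two methylene carbons. It starts with C6-C8 at 1.55 Å at the reactant end of the path, and the stretch brings C6-C8 at 2.17 Å at the transition state. Here the forecast of 2.00 Å for C6-C8 is 0.17 Å shorter than the calculated value.

How far have the two bonds come electronically? You need a convention before you read such figures: charges are IAO charges and bond orders are Wiberg bond orders in the IAO basis, at B3LYP-D3(BJ)/def2-SVP. With that in hand, the saddle point shows a C2-C7 bond order of 0.46 at the transition state and a C6-C8 bond order of 0.40. C2-C7 has covered 48% of the way to its product bond order, and C6-C8 has covered 60% of the way to its product bond order. On average the two forming and breaking bonds stand at 54% of their change in bond order. On the place of the saddle point along the path, the blind forecast that the transition state would be central holds: the transition state is central.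

What about the four bonds of the two allyl halves? In the calculation you find a C5-C6 bond order of 1.50 at the transition state and a C8-C1 bond order of 1.50. Their neighbours show a C2-C5 bond order of 1.38 and a C1-C7 bond order of 1.38.

The energies remain, and they too need a convention: barriers are counted from the minimum at the reactant end of the path; unless something else is named they are given in free energy (harmonic, 1 atm), in the gas phase, at ωB97M-V/def2-TZVP//B3LYP-D3(BJ)/def2-SVP. Between the two minima the calculation gives a 5.7 kcal/mol reaction energy in free energy (harmonic, 1 atm) between the minima at the two ends of the path at ωB97M-V/def2-TZVP//B3LYP-D3(BJ)/def2-SVP in the gas phase. How high is the climb to the chair? It comes out as a barrier in free energy (harmonic, 1 atm) above the minimum at the reactant end of the path at ωB97M-V/def2-TZVP//B3LYP-D3(BJ)/def2-SVP in the gas phase that comes to 42.4 kcal/mol. Set against that number, the blind forecast of 35.0 kcal/mol for the barrier in free energy (harmonic, 1 atm) above the minimum at the reactant end of the path at ωB97M-V/def2-TZVP//B3LYP-D3(BJ)/def2-SVP in the gas phase lies 7.4 kcal/mol under the calculated value.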